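The reactant end of the path holds the two partners of the step `C[C:1]#[N+:7][CH2-:5].CO[C:3]#[CH:6]>>CO[C:3]1=[CH:6][C:1](C)=[N:7][CH2:5]1`, with no bond between them as yet. In one partner N7 carries the positive formal charge and stands between C1, which bears a methyl group, and C5, a methylene end with the negative formal charge. In the other partner C3 bears a methoxy group and is triply bonded to C6, which bears one hydrogen. The step drawn here, read from left to right, is a 1,3-dipolar cycloaddition of a nitrile ylide to an alkyne.

Two bonds form, C1-C6 and C5-C3. C1 meets the carbon with the hydrogen, and C5 meets the carbon with the methoxy group. C6-C3 and C1-N7 are each drawn triple on the left and double on the right. The product as drawn holds a five-membered ring. Read around it, the atoms run C1, N7, C5, C3, C6 and back to C1. N7 and C5 carry no formal charge there. The methoxy group stays on C3 and the methyl group on C1.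

What the drawing leaves open is what the path itself can tell: how the atoms stand along it, where its transition state lies, and how high that lies. The discussion now keeps to one computed path. Unless something else is named, barriers are counted from the complex of the two partners and given in electronic energy, in the gas phase, at B3LYP-D3(BJ)/def2-SVP. Throughout, the bond orders are of Wiberg's kind, in the IAO basis.

How far apart are C1 and C6, and C5 and C3, near the start of the stretch in which the bonds change? 2% of the way along the stretch of the path in which the bonds change, the electronic energy at B3LYP-D3(BJ)/def2-SVP in the gas phase lies 7.3 kcal/mol above the complex of the two partners; C1-C6 measures 2.77 Å (bond order 0.06), C5-C3 measures 2.73 Å (0.06).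

Where on that stretch does the transition state lie? The transition state comes at 23% of the stretch of the path in which the bonds change. How far have the two forming bonds come there? The two forming bonds have made 17% of their change in bond order at the transition state, on average: by that measure (under 40% early, over 60% late) it is early; where it lies on the way, in per cent of the stretch, is another measure. And how high does the transition state stand? The calculation gives a barrier of 9.8 kcal/mol at B3LYP-D3(BJ)/def2-SVP in the gas phase, in electronic energy, above the complex of the two partners. Beside it stands a barrier of 11.1 kcal/mol at ωB97M-V/def2-TZVP//B3LYP-D3(BJ)/def2-SVP in the gas phase, in electronic energy, above the complex of the two partners. The path runs in one stage.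

What do C1-C6 and C5-C3 measure further along, on the product side of the transition state? 75% of the way along the stretch of the path in which the bonds change, the electronic energy at B3LYP-D3(BJ)/def2-SVP in the gas phase lies 43.1 kcal/mol below the complex of the two partners; C1-C6 measures 2.07 Å (bond order 0.80), C5-C3 measures 1.60 Å (0.93). At 75% of that stretch the path is not yet at its end: the energy there lies 57.7 kcal/mol above the minimum at the product end of the path. The calculation puts the whole step at a reaction energy of -100.8 kcal/mol at B3LYP-D3(BJ)/def2-SVP in the gas phase, in electronic energy, between the minima at the two ends of the path.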